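We start with the ring of atoms in which the bonds change, and the step as drawn tells us where to look: `C[C:4]1=[N+:7]([O-:1])CCC1.c1cc([C:6]#[CH:2])co1>>C[C@@:4]12CCC[N:7]1[O:1][C:6](c1ccoc1)=[CH:2]2`. As drawn, from left to right, this step is a 1,3-dipolar cycloaddition of a nitrone to an alkyne. At the saddle point C4, N7, O1, C6 and C2 form a ring of five atoms. Let us read the partners before we ask anything of it. In `C[C:4]1=[N+:7]([O-:1])CCC1` a five-membered ring holds C4 and N7. C4 carries a methyl group and is double-bonded to N7, which bears a positive formal charge and carries O1 with a negative one. In `[CH:2]#[C:6]c1ccoc1` the triple bond C2-C6 has a hydrogen on C2, and C6 carries the furan ring. Two bonds form in the step, C4-C2 and O1-C6. C4-N7 drops to a single bond, and C2-C6, drawn triple on the left, is drawn double in the product, `C[C@:4]12[CH:2]=[C:6](c3ccoc3)[O:1][N:7]1CCC2`. There C6 still carries the furan ring and C2 still has its hydrogen.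

The saddle point and the minima on both sides were optimised at B3LYP-D3(BJ)/def2-SVP, and every other level is a single point on those geometries. How high is the barrier over the separated molecules? How much does that number differ when the energy is taken at another level? And what is the reaction energy at each level? One convention for what comes: energies are given in electronic energy at B3LYP-D3(BJ)/def2-SVP in the gas phase and a barrier is counted from the separated molecules, unless something else is named.

We tell the shifts first, and the barriers behind them. The first single point is a change of basis set alone. In the calculation, from B3LYP-D3(BJ)/def2-SVP to B3LYP-D3(BJ)/6-31G(d)//B3LYP-D3(BJ)/def2-SVP the barrier, counted from the separated molecules, moves by 0.2 kcal/mol: the two values count as about the same; both barriers are in electronic energy in the gas phase. Next comes another functional with another basis set. As computed, from B3LYP-D3(BJ)/def2-SVP to M06-2X/6-311+G(d,p)//B3LYP-D3(BJ)/def2-SVP the barrier, counted from the separated molecules, rises by 4.5 kcal/mol; both barriers are in electronic energy in the gas phase. Then a third functional takes over, on the basis set of the geometry's own level. Here the calculation has it that from B3LYP-D3(BJ)/def2-SVP to ωB97X-D/def2-SVP//B3LYP-D3(BJ)/def2-SVP the barrier, counted from the separated molecules, rises by 2.7 kcal/mol; both barriers are in electronic energy in the gas phase. That functional stays for the last single point, and the basis set changes. For this one, the computed result is that from B3LYP-D3(BJ)/def2-SVP to ωB97X-D/def2-TZVP//B3LYP-D3(BJ)/def2-SVP the barrier, counted from the separated molecules, rises by 7.9 kcal/mol; both barriers are in electronic energy in the gas phase.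

We come to the barriers themselves, in the same order of levels, and the calculation finds that the barrier in electronic energy above the separated molecules in the gas phase, always with the saddle point and the minima on both sides as optimised at B3LYP-D3(BJ)/def2-SVP, comes to 7.6 kcal/mol at B3LYP-D3(BJ)/def2-SVP, 7.4 kcal/mol at B3LYP-D3(BJ)/6-31G(d), 12.1 kcal/mol at M06-2X/6-311+G(d,p), 10.3 kcal/mol at ωB97X-D/def2-SVP and 15.5 kcal/mol at ωB97X-D/def2-TZVP.

Now the reaction energies, in that order again. We begin with a reaction energy of -46.8 kcal/mol in electronic energy between the separate, relaxed molecules of the two sides at B3LYP-D3(BJ)/def2-SVP in the gas phase. Beside it stands a reaction energy of -48.4 kcal/mol in electronic energy between the separate, relaxed molecules of the two sides at B3LYP-D3(BJ)/6-31G(d)//B3LYP-D3(BJ)/def2-SVP in the gas phase. The next single point brings a reaction energy of -47.0 kcal/mol in electronic energy between the separate, relaxed molecules of the two sides at M06-2X/6-311+G(d,p)//B3LYP-D3(BJ)/def2-SVP in the gas phase. The remaining two are a reaction energy of -51.8 kcal/mol in electronic energy between the separate, relaxed molecules of the two sides at ωB97X-D/def2-SVP//B3LYP-D3(BJ)/def2-SVP in the gas phase and a reaction energy of -45.2 kcal/mol in electronic energy between the separate, relaxed molecules of the two sides at ωB97X-D/def2-TZVP//B3LYP-D3(BJ)/def2-SVP in the gas phase.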